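Notes on the fork, for later. Both paths start from the same two molecules, `CC(=O)[C:4](C)=[N+:3]=[N-:6]` and `COC(=O)C[C:1]#[CH:7]`. In the diazo molecule, C4 carries a methyl group and an acetyl group, N3 is the central nitrogen with the formal plus charge, and N6 is the terminal nitrogen with the formal minus charge. In the alkyne, C1 is the inner carbon, the one that carries the methylene group leading on to the methyl ester, and C7 is the terminal carbon with its hydrogen. Both paths join the ends of the chain C4, N3, N6 to the two alkyne carbons. Either way two new bonds form and a ring of five atoms closes. C4-N3 drops to a single bond, and C1-C7, drawn triple in the alkyne, is drawn double in the ring. N3 and N6 stay bonded to each other, and C4 keeps its methyl and acetyl groups.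

The fork lies in the pairing of the ends. The substituted carbon at carbon path is drawn as `CC(=O)[C:4](C)=[N+:3]=[N-:6].COC(=O)C[C:1]#[CH:7]>>COC(=O)C[C:1]1=[CH:7][N:6]=[N:3][C@:4]1(C)C(C)=O`. Here C4-C1 forms and N6-C7 forms, giving `COC(=O)C[C:1]1=[CH:7][N:6]=[N:3][C@:4]1(C)C(C)=O`. Walking round that ring from C1: C7, N6, N3, C4, back to C1. The carbon with the ester side chain is bonded to C4, and the carbon with the hydrogen is bonded to N6.

The substituted carbon at nitrogen path is drawn as `CC(=O)[C:4](C)=[N+:3]=[N-:6].COC(=O)C[C:1]#[CH:7]>>COC(=O)C[C:1]1=[CH:7][C@:4](C)(C(C)=O)[N:3]=[N:6]1`. Here C4-C7 forms and N6-C1 forms, giving `COC(=O)C[C:1]1=[CH:7][C@:4](C)(C(C)=O)[N:3]=[N:6]1`. Walking round this ring from C1: C7, C4, N3, N6, back to C1. The carbon with the ester side chain is now bonded to N6, and the carbon with the hydrogen is bonded to C4.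

Open questions. How far have the new bonds come at each transition state? Do the two new bonds of a path keep pace with each other? How high is each barrier? Can the two paths be told apart on energy?

Shape of the two optimised transition states: in each, the reacting atoms form a ring of five atoms, and each is s-trans, the non-reacting carbonyl group on C4 having its oxygen on the side of its bond to C4 away from the double bond C4-N3.

A note for the progress figures: the bond orders are of Wiberg's kind, in the IAO basis, at B3LYP-D3(BJ)/def2-SVP. Take the path that pairs C4 with C1. C4-C1 has covered 29% of the way to its product bond order at the transition state of the substituted carbon at carbon path, and N6-C7 has covered 29% of the way to its product bond order. The two forming bonds have made 29% of their change in bond order on average.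

Now the path that pairs C4 with C7. C4-C7 has covered 31% of the way to its product bond order at the transition state of the substituted carbon at nitrogen path, and N6-C1 has covered 25% of the way to its product bond order. The two forming bonds have made 28% of their change in bond order on average.

Energies enter here, and unless the sentence names something else, read every energy as electronic energy at ωB97M-V/def2-TZVP on geometries from B3LYP-D3(BJ)/def2-SVP in the gas phase and every barrier as measured from the separated molecules. How high are the two barriers? In the calculation, the barrier in electronic energy above the separated molecules at ωB97M-V/def2-TZVP//B3LYP-D3(BJ)/def2-SVP in the gas phase on the substituted carbon at nitrogen path, 13.7 kcal/mol, and that on the substituted carbon at carbon path, 14.5 kcal/mol, are about the same. Written as a gap, the barrier in electronic energy above the separated molecules at ωB97M-V/def2-TZVP//B3LYP-D3(BJ)/def2-SVP in the gas phase of the substituted carbon at carbon path and that of the substituted carbon at nitrogen path lie 0.8 kcal/mol apart, which counts as about the same. On the fork itself, the substituted carbon at nitrogen path and the substituted carbon at carbon path lie too close to name a winner.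

Next, the transition states side by side, one question at a time. Where along the path do they stand? The transition state is early in both paths. How much bond change has each made? The mean share of their change in bond order that the two forming bonds have made at the transition state of the substituted carbon at nitrogen path, 28%, and that at the transition state of the substituted carbon at carbon path, 29%, are about the same. How evenly do the two new bonds of each path share it? The synchronicity at the transition state of the substituted carbon at nitrogen path, 0.90, is smaller than that at the transition state of the substituted carbon at carbon path, 0.99. Bond by bond, N6-C7 and C4-C1 are about equally far along at the transition state of the substituted carbon at carbon path.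

And the two rings at the end of the paths? The reaction energy in electronic energy between the separate, relaxed molecules of the two sides at ωB97M-V/def2-TZVP//B3LYP-D3(BJ)/def2-SVP in the gas phase on the substituted carbon at nitrogen path, -53.0 kcal/mol, and that on the substituted carbon at carbon path, -52.7 kcal/mol, are about the same.

The same two barriers once more, from the geometries' own method: the barrier in electronic energy above the separated molecules at B3LYP-D3(BJ)/def2-SVP in the gas phase on the substituted carbon at nitrogen path, 9.8 kcal/mol, and that on the substituted carbon at carbon path, 9.9 kcal/mol, are about the same.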